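In `O=[C:1]=[CH:7]Cl.O=[C:4]=[CH:5]Cl>>O=[C:1]1[C@H:7](Cl)[C:4](=O)[C@@H:5]1Cl`, each of the two molecules carries a chlorine atom and a hydrogen atom on its terminal carbon, C7 in one and C5 in the other, and next to that carbon stands a ketene carbon, C1 and C4 respectively, which bears an oxygen atom.

As drawn, from left to right, this step is a [2+2] cycloaddition of two ketenes to a cyclobutane-1,3-dione.

The two reactants have one and the same constitution, and the labels are what tell them apart: C1 and C7 belong to one molecule, C4 and C5 to its partner. Each ketene carbon has two double bonds as drawn, one to its oxygen and one to its neighbouring carbon. Each chlorine-bearing carbon has a double bond to the ketene carbon, a single bond to chlorine and a single bond to hydrogen. Two bonds form, and each of them joins the two molecules. In C7-C4, the chlorine-bearing carbon of one molecule meets the ketene carbon of its partner. In C1-C5, the remaining chlorine-bearing carbon meets the remaining ketene carbon. C7-C1 drops to a single bond, and C5-C4 drops to a single bond. The carbon-oxygen double bonds at C1 and C4 stand on both sides of the drawn reaction, as do the chlorine and hydrogen substituents at C5 and C7. New in the product is a four-membered carbon ring in which the carbonyl carbons C1 and C4 lie opposite each other, as do C5 and C7, each of which is now a stereocentre bearing chlorine and hydrogen, with its configuration specified as drawn.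

Geometries from B3LYP-D3(BJ)/def2-SVP; on them electronic energies in the gas phase, barriers from the separated molecules. 13.1 kcal/mol at B3LYP/def2-SVP, 8.1 kcal/mol at B3LYP-D3(BJ)/def2-SVP: this step's barrier moves by -5.0 kcal/mol between the two. The 99 steps of its class computed alike show -6.1 kcal/mol in the median for that change, eight of ten between -8.0 kcal/mol and -4.8 kcal/mol: this step lies inside that span. The barrier at B3LYP/def2-SVP with the class's median added came within 1.9 kcal/mol of the barrier at B3LYP-D3(BJ)/def2-SVP in eight of ten or more of these steps: allow for as much on a next step of the class. Tried on this step: 7.0 kcal/mol expected, 8.1 kcal/mol found at B3LYP-D3(BJ)/def2-SVP: off by 1.1 kcal/mol, inside the allowance.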